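`[H]/[N:6]=[C:3](/C=C)[C:8](=C)[CH2:9][NH2:1]`

Let us start with the bonds. N6-H1 forms, N1-H1 breaks and C9-C8 breaks, all in the same step. We draw the reactant as `[H]/[N:6]=[C:3](/C=C)[C:8](=C)[CH2:9][NH2:1]`. The amine nitrogen N1 carries H1 and is bonded to the methylene carbon C9. C9 is bonded to C8, C8 to the imine carbon C3, and C3 to N6. Going round from H1 through N1, C9, C8, C3 and N6, we count the reacting atoms, and at the saddle point they form a ring of six atoms.

What do we get when the hydrogen has moved and the carbon-carbon bond is gone? Two fragments. One is `[NH:1]=[CH2:9]`, where C9-N1 rises to a double bond. The other is `C=C[C:3]([NH2:6])=[C:8]=C`, where C3-C8 rises to a double bond and C3-N6 drops to a single bond, with N6 now holding the former H1.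

The saddle point and the minima on both sides of it were optimised at B3LYP-D3(BJ)/def2-SVP, and the remaining levels are single points on those structures. Here we need a convention for the energies: barriers are counted from the minimum at the reactant end of the path; unless something else is named they are given in electronic energy, in the gas phase, at B3LYP-D3(BJ)/def2-SVP.

Now the questions for the whiteboard. How high is this barrier, and what happens to the number when we change the level and leave the geometries alone? We take the shifts one by one, beginning with the same basis set. With the dispersion term left out, set against B3LYP-D3(BJ)/def2-SVP, B3LYP/def2-SVP//B3LYP-D3(BJ)/def2-SVP moves the barrier, counted from the minimum at the reactant end of the path, by 0.4 kcal/mol, which counts as about the same, both in electronic energy in the gas phase. Next on our list, set against B3LYP-D3(BJ)/def2-SVP, M06-2X/def2-TZVP//B3LYP-D3(BJ)/def2-SVP raises the barrier, counted from the minimum at the reactant end of the path, by 5.9 kcal/mol, both in electronic energy in the gas phase. Then the third of them: set against B3LYP-D3(BJ)/def2-SVP, ωB97M-V/def2-TZVP//B3LYP-D3(BJ)/def2-SVP raises the barrier, counted from the minimum at the reactant end of the path, by 7.7 kcal/mol, both in electronic energy in the gas phase.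

With the shifts on the board we write down the barriers themselves, in the same order: with the saddle point and the minima on both sides kept as optimised at B3LYP-D3(BJ)/def2-SVP, the barrier in electronic energy above the minimum at the reactant end of the path in the gas phase comes to 53.8 kcal/mol at B3LYP-D3(BJ)/def2-SVP, 54.2 kcal/mol at B3LYP/def2-SVP, 59.7 kcal/mol at M06-2X/def2-TZVP and 61.5 kcal/mol at ωB97M-V/def2-TZVP.

And what does the fragmentation cost between its two end points? At the geometry's own level we find a reaction energy of 32.2 kcal/mol in electronic energy between the minima at the two ends of the path at B3LYP-D3(BJ)/def2-SVP in the gas phase. For the next level on the board the calculation gives a reaction energy of 29.6 kcal/mol in electronic energy between the minima at the two ends of the path at B3LYP/def2-SVP//B3LYP-D3(BJ)/def2-SVP in the gas phase. Then we have a reaction energy of 34.0 kcal/mol in electronic energy between the minima at the two ends of the path at M06-2X/def2-TZVP//B3LYP-D3(BJ)/def2-SVP in the gas phase. The final entry is a reaction energy of 34.7 kcal/mol in electronic energy between the minima at the two ends of the path at ωB97M-V/def2-TZVP//B3LYP-D3(BJ)/def2-SVP in the gas phase.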